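Let us look at what sits on the reacting atoms in `CC[N+:9](=[CH2:1])[O-:7].COC[N:3]=[CH2:8]>>CC[N:9]1[CH2:1][N:3](COC)[CH2:8][O:7]1`. On the left, N9 bears an ethyl group and a formal positive charge. It is double-bonded to C1, a methylene end, and single-bonded to O7, which bears a formal negative charge. In the partner, N3 bears a methoxymethyl group and is double-bonded to C8, a second methylene end.

As drawn, from left to right, this step is a 1,3-dipolar cycloaddition of a nitrone to an imine.

Reading across the arrow, we see that C1-N3 forms and O7-C8 forms. C1-N9 drops to a single bond, and N3-C8 drops to a single bond. The ethyl group stays on N9, and the methoxymethyl group stays on N3. Between the two sides lies one saddle point, where the reacting atoms form a ring of five atoms, and its shape is exo.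

That saddle point and the minima on both sides were optimised at B3LYP-D3(BJ)/def2-SVP, and the other levels here are single points. So we have some questions for the board. What does a change of basis set alone do to the barrier for this step? What happens when the functional and the basis set change at once? And what are the barriers themselves?

Unless something else is named, an energy here is an electronic energy at B3LYP-D3(BJ)/def2-SVP in the gas phase and a barrier is counted from the separated molecules.

We keep the functional and take the basis set as the one thing that changes. For the saddle point that joins C1 to N3, the calculation tells us that in electronic energy in the gas phase, the change from B3LYP-D3(BJ)/def2-SVP to B3LYP-D3(BJ)/def2-TZVP//B3LYP-D3(BJ)/def2-SVP raises the barrier, counted from the separated molecules, by 4.2 kcal/mol.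

Now we change the functional and the basis set together. Here we find that in electronic energy in the gas phase, the change from B3LYP-D3(BJ)/def2-SVP to M06-2X/6-31G(d)//B3LYP-D3(BJ)/def2-SVP moves the barrier, counted from the separated molecules, by 1.0 kcal/mol: the two values count as about the same.

With both shifts on the board, we can write down the barriers in the same order of levels. As computed, with the saddle point and the minima on both sides kept as optimised at B3LYP-D3(BJ)/def2-SVP, the barrier in electronic energy above the separated molecules in the gas phase comes to 8.4 kcal/mol at B3LYP-D3(BJ)/def2-SVP, 12.6 kcal/mol at B3LYP-D3(BJ)/def2-TZVP and 7.4 kcal/mol at M06-2X/6-31G(d).

Now for the two ends of the path, the separate molecules on the left and the product `CCN1CN(COC)CO1` on the right. What energy lies between them at each level? We start from the level of the geometry, where the calculation assigns the step a reaction energy of -24.3 kcal/mol in electronic energy between the separate, relaxed molecules of the two sides at B3LYP-D3(BJ)/def2-SVP in the gas phase. Next on the board comes a reaction energy of -17.4 kcal/mol in electronic energy between the separate, relaxed molecules of the two sides at B3LYP-D3(BJ)/def2-TZVP//B3LYP-D3(BJ)/def2-SVP in the gas phase. The last entry is a reaction energy of -33.7 kcal/mol in electronic energy between the separate, relaxed molecules of the two sides at M06-2X/6-31G(d)//B3LYP-D3(BJ)/def2-SVP in the gas phase.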